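Which bonds change in the step drawn here, and how high is its barrier?

The groups on and next to the reacting atoms can be read straight off the drawing: `C[C@@H:1]1[O:4][C:2](=O)[CH2:3][CH:9]=[C:5]1c1cc(F)cc(F)c1>>C/[CH:1]=[C:5](\c1cc(F)cc(F)c1)[CH:9]=[CH2:3].O=[C:2]=[O:4]`.

As drawn, from left to right, this step is a retro-hetero-Diels-Alder loss of carbon dioxide from a 3,6-dihydro-2-pyranone to a diene.

The reactant is a single ring of six atoms: C1, O4, C2, C3, C9 and C5. C1 is the stereocentre; it bears a methyl group and one hydrogen, and it is bonded to the ring oxygen O4 and to C5. O4 links C1 to C2. C2 is the carbonyl carbon, with a second oxygen outside the ring joined to it by a double bond. C3 is a methylene group between C2 and C9. C9 bears one hydrogen and is joined to C5 by the one carbon-carbon double bond of the ring. C5 carries a phenyl ring with two fluorine atoms, each meta to the point of attachment.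

Two bonds of the ring break, C3-C2 and C1-O4. O4-C2 rises to a double bond, and C2 departs with its two oxygens as carbon dioxide, `O=C=O`. The four carbons that remain make up the open-chain diene `[CH2:3]=[CH:9]/[C:5](=[CH:1]/C)c1cc(F)cc(F)c1`: C3-C9 rises to a double bond, C5-C1 rises to a double bond, and C9-C5 drops to a single bond. C3 is now a terminal methylene end, C9 keeps its hydrogen, C5 keeps the difluorophenyl group, and C1 keeps its methyl group and hydrogen as one end of the diene.

Counted from the reactant at its lowest located minimum; in this class one molecule passes through the saddle point; all at B3LYP-D3(BJ)/def2-SVP in the gas phase, the geometries and harmonic frequencies too.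

Zero-point energy is what a molecule's vibrations keep at absolute zero; a barrier takes in its change from starting point to saddle point.

This reaction's barrier: 38.4 kcal/mol in electronic energy, 35.7 kcal/mol with zero-point energy; the correction is -2.7 kcal/mol.

491 reactions counted for the class: a median correction of -2.5 kcal/mol, four in five between -2.8 kcal/mol and -2.1 kcal/mol.

Taking 2.5 kcal/mol off the electronic barrier of each of these reactions gave the one with zero-point energy to within 0.4 kcal/mol in at least four cases in five: the margin to keep.

Here: 35.9 kcal/mol with the median correction, 35.7 kcal/mol by the calculation: 0.2 kcal/mol apart, inside the margin.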